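Read the groups off the drawing first: `FC(F)[CH2:4][OH:3].Clc1cccc([N:6]=[CH2:8])c1>>FC(F)[CH:4]=[O:3].Clc1cccc([NH:6][CH3:8])c1`. On the left, C4 carries a difluoromethyl group, the hydrogen H4 and the oxygen O3, and O3 carries H3. In the partner, N6 stands on a benzene ring with a chlorine meta to it, and N6 is double-bonded to the methylene end C8.

Which bonds must change? H4-C4 and O3-H3 break, while H4-C8 and H3-N6 form. C4-O3 rises to a double bond and C8-N6 drops to a single bond. As drawn, from left to right, this step is an uncatalysed transfer of two hydrogens from an alcohol to an imine.

The saddle point of this step and the minima on both sides were optimised at B3LYP-D3(BJ)/def2-SVP in the gas phase, and every other level here is a single point on those geometries. How high does the saddle point stand above the two separate molecules, and what number does each other level put on it? For the energies that come next, unless something else is named, an energy here is an electronic energy at B3LYP-D3(BJ)/def2-SVP in the gas phase and a barrier is counted from the separated molecules. On its own geometries the step has an 18.3 kcal/mol barrier in electronic energy above the separated molecules at B3LYP-D3(BJ)/def2-SVP in the gas phase.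

Take first the level that keeps the basis set and leaves off the dispersion term. A single point there gives a 23.7 kcal/mol barrier in electronic energy above the separated molecules at B3LYP/def2-SVP//B3LYP-D3(BJ)/def2-SVP in the gas phase. Next comes a different functional with a different basis set, where the saddle point carries a 21.7 kcal/mol barrier in electronic energy above the separated molecules at PBE0-D3(BJ)/def2-TZVP//B3LYP-D3(BJ)/def2-SVP in the gas phase.

What lies between the two sides of the step, taken in the same order of levels? The step comes with a reaction energy that comes to -6.0 kcal/mol in electronic energy between the separate, relaxed molecules of the two sides at B3LYP-D3(BJ)/def2-SVP in the gas phase. The first single point gives a reaction energy that comes to -5.8 kcal/mol in electronic energy between the separate, relaxed molecules of the two sides at B3LYP/def2-SVP//B3LYP-D3(BJ)/def2-SVP in the gas phase. The second gives a reaction energy that comes to -4.4 kcal/mol in electronic energy between the separate, relaxed molecules of the two sides at PBE0-D3(BJ)/def2-TZVP//B3LYP-D3(BJ)/def2-SVP in the gas phase.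

How far does each single point stand from the geometry's own level for the barrier? In electronic energy in the gas phase, the change from B3LYP-D3(BJ)/def2-SVP to B3LYP/def2-SVP//B3LYP-D3(BJ)/def2-SVP raises the barrier, counted from the separated molecules, by 5.4 kcal/mol. For the second single point, in electronic energy in the gas phase, the change from B3LYP-D3(BJ)/def2-SVP to PBE0-D3(BJ)/def2-TZVP//B3LYP-D3(BJ)/def2-SVP raises the barrier, counted from the separated molecules, by 3.4 kcal/mol. Outside that comparison, ωB97M-V/def2-TZVP, which benchmarks usually find more accurate, gives this step a barrier of 29.7 kcal/mol on the same geometries.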